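`C1CC1[N+:1](=[CH2:2])[O-:4].C[C:9](C)=[N:7]C(F)(F)F`

Start with the ring of five atoms in which the bonds change: N1, C2 and O4 come from one molecule, N7 and C9 from the other. The reaction as drawn is `C1CC1[N+:1](=[CH2:2])[O-:4].C[C:9](C)=[N:7]C(F)(F)F>>C[C:9]1(C)[O:4][N:1](C2CC2)[CH2:2][N:7]1C(F)(F)F`. As drawn, from left to right, this step is a 1,3-dipolar cycloaddition of a nitrone to an imine.

Read the partners one at a time. In `[CH2:2]=[N+:1]([O-:4])C1CC1`, N1 carries the cyclopropyl group and a formal positive charge; it is double-bonded to the methylene carbon C2 and single-bonded to O4, which carries a formal negative charge. In `C[C:9](C)=[N:7]C(F)(F)F`, C9 carries two methyl groups and is double-bonded to N7, and N7 carries the trifluoromethyl group. The drawing pairs the ends: C2 joins N7 and O4 joins C9, and these two new bonds close the ring. In the same step C2-N1 drops to a single bond, and N7-C9 drops to a single bond. In the drawn product `C[C:9]1(C)[O:4][N:1](C2CC2)[CH2:2][N:7]1C(F)(F)F`, N1 stands between O4 and C2, C9 stands between O4 and N7, and C2 links N1 to N7. The formal charges are gone. The cyclopropyl group stays on N1, the trifluoromethyl group stays on N7 and the two methyl groups stay on C9. The transition state in the calculation is the endo one, with the trifluoromethyl group on N7 pointing to the side of N1.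

The drawing leaves three things open: where the transition state lies, how far the two new bonds have come there, and how high it stands. For the energies, here the level is B3LYP-D3(BJ)/def2-SVP in the gas phase, energies are told in electronic energy and a barrier is measured from the complex of the two partners, save where something else is named. For the bonds, the bond orders are of Wiberg's kind, in the IAO basis.

Now look at the atoms C2, N7, O4 and C9: the point at 27% of the stretch of the path in which the bonds change has an electronic energy at B3LYP-D3(BJ)/def2-SVP in the gas phase of 7.5 kcal/mol above the complex of the two partners, with 2.40 Å for C2-N7 (bond order 0.11), 2.24 Å for O4-C9 (0.17).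

Where does the transition state lie? 60% of the stretch of the path in which the bonds change lies before the transition state. How far have the two new bonds come at that point? At the transition state the two forming bonds stand, on average, at 47% of their change in bond order; under 40% counts as early and over 60% as late, so it is central; the per cent of the stretch measures something else, the place on the way. How high does it stand? The calculation finds a barrier of 14.4 kcal/mol in electronic energy above the complex of the two partners at B3LYP-D3(BJ)/def2-SVP in the gas phase. Beside it stands a barrier of 16.3 kcal/mol in electronic energy above the complex of the two partners at ωB97M-V/def2-TZVP//B3LYP-D3(BJ)/def2-SVP in the gas phase.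

The path runs in one stage. Then look again at C2-N7 and O4-C9, the two bonds that close the ring: the point at 98% of the stretch of the path in which the bonds change has an electronic energy at B3LYP-D3(BJ)/def2-SVP in the gas phase of 4.1 kcal/mol below the complex of the two partners, with 1.53 Å for C2-N7 (bond order 0.90), 1.55 Å for O4-C9 (0.83). The point at 98% of that stretch is not the path's end: its energy stands 4.3 kcal/mol above the minimum at the product end of the path. The step has a reaction energy of -8.4 kcal/mol in electronic energy between the minima at the two ends of the path at B3LYP-D3(BJ)/def2-SVP in the gas phase.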